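`O=[C:3]1[C@H:2]2[CH:7]=[C:11](c3ccccc3)[C@@H:9]([O:1]1)[C:8](CO)=[CH:4]2`

A: Start with the bicycle as drawn. C9 carries the ring oxygen O1 and sits between C11, which bears the phenyl group, and C8, which bears the hydroxymethyl group. C2 carries the carbonyl carbon C3, and O1 closes the bridge back to C3. C2 also joins C7 and C4; C7 is double-bonded to C11, and C4 to C8.

B: And the reaction itself?

A: The step as drawn is `O=[C:3]1[C@H:2]2[CH:7]=[C:11](c3ccccc3)[C@@H:9]([O:1]1)[C:8](CO)=[CH:4]2>>O=[C:3]=[O:1].OC[c:8]1[cH:9][c:11](-c2ccccc2)[cH:7][cH:2][cH:4]1`.

The step drawn here, read from left to right, is a retro-Diels-Alder loss of carbon dioxide from the bicyclic adduct of a 2-pyrone and an alkyne.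

B: Which bonds go?

A: C2-C3 breaks and C9-O1 breaks, and C3 leaves with O1 as carbon dioxide. The atoms C2, C7, C11, C9, C8 and C4 end up in the benzene ring of the other fragment.

B: What would one expect from these structures alone?

A: The forecaster reasoned that the step would run as one concerted stage over a single saddle. It argued that the very large driving force should put the transition state early. It expected a real barrier, since two bonds would have to lengthen at once.

B: And which bond should be out in front?

A: The forecaster judged the carbon-oxygen bond C9-O1 to be weaker than C2-C3. It mistakenly thought that positive charge developing at C9 would be shared through C11 with the phenyl group; C11 is the middle carbon of an allyl unit, and such a charge spreads to C7 and C4 instead. It concluded that C9-O1 would be the more advanced bond at the transition state, with C2-C3 trailing in the same stage.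

B: How are the numbers along the path counted?

A: Barriers are counted from the minimum at the reactant end of the path; unless something else is named they are given in electronic energy, in the gas phase, at B3LYP-D3(BJ)/def2-SVP. In addition, by bond order is meant the Wiberg bond order in the IAO basis, by charge the IAO charge. Look at C2-C3 and C9-O1 in the calculation: 24% into the stretch of the path in which the bonds change, the electronic energy at B3LYP-D3(BJ)/def2-SVP in the gas phase stands at 13.5 kcal/mol above the minimum at the reactant end of the path; C2-C3 is 1.66 Å long (bond order 0.77), C9-O1 is 1.81 Å long (0.61).

B: Where does the transition state lie?

A: The transition state comes at 35% of the stretch of the path in which the bonds change. The blind forecast that the transition state would be early holds: judged by how far the bond changes have come at the transition state, 39% on average (under 40% early, over 60% late), the transition state is early; the per cent of the stretch says where it lies on the way, which is another measure.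

B: How high is that saddle?

A: The calculation gives a barrier of 20.0 kcal/mol in electronic energy above the minimum at the reactant end of the path at ωB97M-V/def2-TZVP//B3LYP-D3(BJ)/def2-SVP in the gas phase. Beside it stands a barrier of 15.5 kcal/mol in electronic energy above the minimum at the reactant end of the path at B3LYP-D3(BJ)/def2-SVP in the gas phase. The blind forecast of 27.0 kcal/mol for the barrier in electronic energy above the minimum at the reactant end of the path at B3LYP-D3(BJ)/def2-SVP in the gas phase lies 11.5 kcal/mol over the calculated value.

B: Do C2-C3 and C9-O1 change together or one after the other?

A: The blind forecast that C9-O1 would change before C2-C3 along the path holds: along the path C2-C3 lags behind C9-O1. C9-O1 is half changed at 35% of the stretch of the path in which the bonds change, and C2-C3 is half changed at 51% of that stretch.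

B: Does the path break into stages?

A: The blind forecast that the path would run in one stage holds: the path runs in one stage.

B: What do C2-C3 and C9-O1 look like toward the close of that stretch?

A: Again C2-C3 and C9-O1: 96% into the stretch of the path in which the bonds change, the electronic energy at B3LYP-D3(BJ)/def2-SVP in the gas phase stands at 21.5 kcal/mol below the minimum at the reactant end of the path; C2-C3 is 2.35 Å long (bond order 0.09), C9-O1 is 2.37 Å long (0.02). The point at 96% of that stretch is not the path's end: its energy stands 31.2 kcal/mol above the minimum at the product end of the path. The whole step has a reaction energy in electronic energy between the minima at the two ends of the path at B3LYP-D3(BJ)/def2-SVP in the gas phase that comes to -52.7 kcal/mol.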